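`C[C:5]([CH:4]=[CH2:7])=[CH2:9].CN(C)C(=O)[CH:3]=[CH2:2]`

One change: the group on C5 is methyl in `[CH2:7]=[CH:4][C:5](=[CH2:9])C` and chloro in `[CH2:7]=[CH:4][C:5](=[CH2:9])Cl`, and the partner `[CH2:2]=[CH:3]C(=O)N(C)C` is common to both. Two bonds form in the step: C9-C2 and C7-C3. C5 forms no new bond itself. It is still a reacting atom: C5-C9 drops to a single bond, as do C4-C7 and C2-C3, and C4-C5 rises to a double bond. The group therefore stands directly next to C9, while C7 lies two bonds away, past C4.

What does swapping methyl for chloro do to the barrier? And how do the two new bonds stand at each transition state?

Energies first: unless something else is named, an energy here is an electronic energy at ωB97M-V/def2-TZVP on geometries from B3LYP-D3(BJ)/def2-SVP in the gas phase, and a barrier is counted from the separated molecules. In the calculation, from the methyl member to the chloro member the barrier in electronic energy above the separated molecules at ωB97M-V/def2-TZVP//B3LYP-D3(BJ)/def2-SVP in the gas phase goes down by 1.7 kcal/mol, from 17.1 kcal/mol to 15.4 kcal/mol.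

Now the two transition states. Methyl member: exo, the amide carbonyl s-cis to C2-C3, the reacting atoms in a ring of six. Chloro member: exo, the amide carbonyl s-cis to C2-C3, the reacting atoms in a ring of six. For the bonds and atoms, the charges are IAO charges and the bond orders are of Wiberg's kind, in the IAO basis, at B3LYP-D3(BJ)/def2-SVP. Where on the path do these structures stand? The transition state is early in both members.

C9 is bonded to C5. The bond to ask about is C9-C2, and then C7-C3. How do they compare with methyl on C5? At the transition state of the methyl member, C7-C3 is less advanced than C9-C2. And with chloro on C5? C9-C2 is further along than C7-C3 at the transition state of the chloro member.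

Across the pair, what about the share of bond change in each new bond and the charges on the four terminal carbons? Set side by side, the two members are about the same in the share of its change in bond order that C7-C3 has made, the share of its change in bond order that C9-C2 has made, the charge on C7, the charge on C9, the charge on C3 and the charge on C2, all at the transition state.

Where does the step end? Each product is a six-membered ring with the group still on C5 and the dimethylamide group on C3. Comparing the two products with their starting molecules, the reaction energy in electronic energy between the separate, relaxed molecules of the two sides at ωB97M-V/def2-TZVP//B3LYP-D3(BJ)/def2-SVP in the gas phase for the methyl member, -47.6 kcal/mol, is higher than that for the chloro member, -49.1 kcal/mol.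

One last entry for these notes, the pair of barriers once more: the barrier in electronic energy above the separated molecules at B3LYP-D3(BJ)/def2-SVP in the gas phase for the methyl member, 10.2 kcal/mol, is higher than that for the chloro member, 8.8 kcal/mol.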